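For the step `c1ccc([C:4]#[N+:7][S-:2])cc1.CN(C)C(=O)[CH:6]=[CH2:9]>>CN(C)C(=O)[C@@H:6]1[S:2][N:7]=[C:4](c2ccccc2)[CH2:9]1`, how high is the barrier, how long are the two new bonds at the transition state, and what does that transition state look like?

The forecaster could see the structures, the bonds that change, the level and the medium, and it could see no number of the calculation. The step drawn here, read from left to right, is a 1,3-dipolar cycloaddition of a nitrile sulfide to an alkene. Partner A is `[S-:2][N+:7]#[C:4]c1ccccc1`, which bears S2, C4 and N7, and partner B is `[CH2:9]=[CH:6]C(=O)N(C)C`, which bears C6 and C9. Partner A is drawn with a negative charge on S2 and a positive charge on N7, and C4 bears the phenyl ring. In partner B, C6 bears the dimethylamide group and C9 is the methylene end. As drawn, C4-C9 and S2-C6 form, C4-N7 drops from a triple to a double bond, and C9-C6 drops to a single bond. The product as drawn holds a five-membered ring.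

The forecaster judged partner A to be a reactive and unstable dipole, and it reasoned that this should keep the barrier down. It reasoned that S2 should be the nucleophilic end of the dipole and C4 the electrophilic end. It pictured C9 as the electrophilic site of partner B. The forecaster mistook C4 and C9 for the best-matched pair electronically, though both are electrophilic ends and polarity would pair C9 with S2. It expected C4-C9 to reach a close carbon-carbon contact at the transition state for that mistaken reason. It expected S2-C6 to stay the longer bond, because a large, soft sulfur should start to bond at long range. It reasoned too that C6 should be the less electrophilic end of the alkene. It concluded that the transition state should be early, with the new bonds still some way from their final lengths and the ring still open on the sulfur side.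

Now to the calculation: along the path the bonds change in one stage. How high does the path climb? For the energies, here the level is ωB97M-V/def2-TZVP//B3LYP-D3(BJ)/def2-SVP in the gas phase, energies are told in electronic energy and a barrier is measured from the complex of the two partners, save where something else is named. The calculation gives a barrier of 16.3 kcal/mol in electronic energy above the complex of the two partners at ωB97M-V/def2-TZVP//B3LYP-D3(BJ)/def2-SVP in the gas phase. The blind forecast of 11.0 kcal/mol for the barrier in electronic energy above the complex of the two partners at ωB97M-V/def2-TZVP//B3LYP-D3(BJ)/def2-SVP in the gas phase lies 5.3 kcal/mol under the calculated value. Past the transition state, the step ends with a reaction energy of -42.2 kcal/mol in electronic energy between the minima at the two ends of the path at ωB97M-V/def2-TZVP//B3LYP-D3(BJ)/def2-SVP in the gas phase.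

What does it cost to bring the partners into shape? The electronic distortion energy of partner B at B3LYP-D3(BJ)/def2-SVP in the gas phase, 3.3 kcal/mol, is smaller than that of partner A, 12.5 kcal/mol. Against that cost stands an electronic interaction energy of -15.9 kcal/mol between the two distorted partners at the transition state at B3LYP-D3(BJ)/def2-SVP in the gas phase. The frontier orbitals come next. Partner A has the HOMO of partner A at -5.7 eV at B3LYP-D3(BJ)/def2-SVP and the LUMO of partner A at -1.9 eV at B3LYP-D3(BJ)/def2-SVP. Partner B has the HOMO of partner B at -6.5 eV at B3LYP-D3(BJ)/def2-SVP and the LUMO of partner B at -1.1 eV at B3LYP-D3(BJ)/def2-SVP. Between the two molecules, the gap from the HOMO of partner A to the LUMO of partner B at B3LYP-D3(BJ)/def2-SVP, 4.7 eV, and the gap from the HOMO of partner B to the LUMO of partner A at B3LYP-D3(BJ)/def2-SVP, 4.6 eV, are about the same.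

Turning to the geometry, the optimised structure has C4-C9 measuring 2.23 Å at the transition state. The forecast of 2.20 Å for C4-C9 is 0.03 Å shorter than the calculated value and counts as a hit. On the sulfur side the same structure has S2-C6 measuring 2.83 Å. The forecast of 2.70 Å for S2-C6 is 0.13 Å shorter than the calculated value and counts as a hit. For comparison, the closed ring has C4-C9 measuring 1.52 Å at the product end of the path and S2-C6 measuring 1.88 Å.

Lengths are one measure of the bonds, and electron counts are another. For these, by bond order is meant the Wiberg bond order in the IAO basis, by charge the IAO charge, at B3LYP-D3(BJ)/def2-SVP. The computed transition state has C4-C9 with a bond order of 0.28 at the transition state and S2-C6 with a bond order of 0.20. The bonds already present in the partners show C4-N7 with a bond order of 2.12 and C9-C6 with a bond order of 1.64. On the charges, partner A has given up 0.06 e of charge at the transition state, and partner B has taken up 0.06 e of charge at the transition state.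

How far along the path does the transition state stand? C4-C9 has covered 29% of the way to its product bond order at the transition state, and S2-C6 has covered 21% of the way to its product bond order. On average the two forming bonds stand at 25% of their change in bond order, with a synchronicity of 0.85 at the transition state. The blind forecast that the transition state would be early holds: this is an early transition state.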